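`C[N+:5](C)([CH2:7][CH3:4])[CH-:6][c:2]1ccncc1`

Which bonds change when this ammonium ylide reacts, and how does the barrier of the step stand among steps of its class? The positively charged nitrogen N5 bears two methyl groups, an ethyl group and the ylide carbon C6. The ethyl group is joined to N5 through its methylene carbon C7, and its methyl carbon C4 carries H4 and two further hydrogens. C6 bears the formal negative charge, one hydrogen and a pyridine ring, joined through ring carbon C2, the position opposite the ring nitrogen. The reaction as drawn is `C[N+:5](C)([CH2:7][CH3:4])[CH-:6][c:2]1ccncc1>>[CH2:4]=[CH2:7].C[N:5](C)[CH2:6][c:2]1ccncc1`. The step drawn here, read from left to right, is an alpha',beta elimination of a free ammonium ylide over five centres, the ylide carbon taking the beta hydrogen, giving an alkene and a tertiary amine. One bond forms and two break. H4 passes from C4 to C6: the H4-C4 bond breaks and the H4-C6 bond forms. The C7-N5 bond breaks, and C4-C7 rises to a double bond, which releases ethene, `[CH2:4]=[CH2:7]`. The amine `C[N:5](C)[CH2:6][c:2]1ccncc1` has a neutral N5, and its C6 is a neutral methylene carbon bearing the former H4 as its new hydrogen. Both barriers are electronic energies in the gas phase, counted from the reactant at its lowest located minimum, on geometries from B3LYP-D3(BJ)/def2-SVP. This step's barrier is 21.5 kcal/mol at M06-2X/def2-TZVP and 21.8 kcal/mol at ωB97M-V/def2-TZVP: it moves by +0.3 kcal/mol. The median move among 35 steps of its class computed alike is +0.5 kcal/mol; between -0.1 kcal/mol and +0.8 kcal/mol fall eight of ten moves: this step lies inside that span. In the median the class hardly moves, by +0.5 kcal/mol: what matters is the allowance; take what M06-2X/def2-TZVP gives for the barrier of a next step computed alike, add the class's median, and the result estimates the ωB97M-V/def2-TZVP barrier within an allowance of 0.6 kcal/mol: in eight of ten cases or more a counted step stayed within the allowance. With no median added, this step's two barriers, 21.5 kcal/mol and 21.8 kcal/mol, are 0.3 kcal/mol apart; the sum with the median, 22.0 kcal/mol, is 0.2 kcal/mol off, within the allowance. This step is one of the 35 steps counted.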